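The alkyne `CCOC(=O)[C:5]#[CH:4]` has the carbonyl carbon of an ethyl ester group directly on C5, and its other alkyne carbon, C4, is a terminal carbon bearing one hydrogen. The sulfenic acid `C[S:6][OH:3]` has a methyl group on S6, and S6 is singly bonded to O3, which bears H3. The reaction as drawn is `CCOC(=O)[C:5]#[CH:4].C[S:6][OH:3]>>CCOC(=O)/[CH:5]=[CH:4]/[S@@:6](C)=[O:3]`.

As drawn, from left to right, this step is a syn addition of a sulfenic acid to an alkyne over five centres, giving the vinyl sulfoxide.

At the ester-bearing carbon, the C5-H3 bond forms. At the terminal carbon, the C4-S6 bond forms. On the sulfenic acid, the O3-H3 bond breaks, and O3 bears no hydrogen in the product. What is new in the product is a carbon-carbon double bond between C5 and C4 in place of the triple bond, with C5 bearing the ester group and the former H3, and C4 bearing its hydrogen and S6. The ester group and S6 stand trans across that double bond as drawn. S6 now carries the methyl group, C4 and a double bond to O3, and it is drawn as a stereocentre.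

The two barriers told here count from the separated molecules; in this class two molecules meet at the saddle point; all at B3LYP-D3(BJ)/def2-SVP in the gas phase, the geometries and harmonic frequencies too. A barrier with zero-point energy is the electronic barrier plus the change in the energy that vibrations retain at absolute zero. -0.1 kcal/mol: that is the correction of this step, whose barrier is 3.4 kcal/mol in electronic energy and 3.3 kcal/mol with zero-point energy. 338 of this class's steps give a median correction of -1.3 kcal/mol; their middle four fifths span -1.6 kcal/mol to -0.7 kcal/mol; the step told here lies over that range. A margin of 0.6 kcal/mol around the electronic barrier less 1.3 kcal/mol took in at least four in five of these steps: keep it for a further step. 3.4 kcal/mol less 1.3 kcal/mol leaves 2.1 kcal/mol; computed: 3.3 kcal/mol; the gap, 1.2 kcal/mol, lies outside the margin.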